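`O=C1CC[N+:2](=[CH2:4])[N-:5]1.C[C:6]#[C:7]c1cccc(F)c1`

Two bonds have to be made in this step, C4-C6 and N5-C7: `O=C1CC[N+:2](=[CH2:4])[N-:5]1.C[C:6]#[C:7]c1cccc(F)c1>>C[C:6]1=[C:7](c2cccc(F)c2)[N:5]2C(=O)CC[N:2]2[CH2:4]1`. Nothing is drawn as breaking outright, but C4-N2 drops to a single bond and C6-C7 drops to a double bond. On the left, C4 is the methylene end on the positively charged N2, and N5 is the negatively charged ring nitrogen, bonded to the ring carbonyl. On the alkyne, C6 carries the methyl group and C7 carries the fluorophenyl ring. As drawn, C4 joins the methyl-bearing carbon and N5 joins the aryl-bearing carbon, and the product has a new five-membered ring that shares both nitrogens with the original ring. As drawn, from left to right, this step is a 1,3-dipolar cycloaddition of an azomethine imine to an alkyne.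

For a synthetic chemist, the plain questions are these: how high is the barrier to this step, and how far does that number differ from one level to the next? The saddle point and the minima on both sides were optimised at B3LYP-D3(BJ)/def2-SVP. B3LYP/6-31G(d) and M06-2X/6-311+G(d,p) are single points on those structures. Unless something else is named, an energy here is an electronic energy at B3LYP-D3(BJ)/def2-SVP in the gas phase and a barrier is counted from the separated molecules.

What does each swap do to the barrier I would quote? From B3LYP-D3(BJ)/def2-SVP to B3LYP/6-31G(d)//B3LYP-D3(BJ)/def2-SVP the barrier, counted from the separated molecules, rises by 9.3 kcal/mol; both barriers are in electronic energy in the gas phase. Next comes the other swap: from B3LYP-D3(BJ)/def2-SVP to M06-2X/6-311+G(d,p)//B3LYP-D3(BJ)/def2-SVP the barrier, counted from the separated molecules, rises by 4.5 kcal/mol; both barriers are in electronic energy in the gas phase.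

With the shifts in hand, what are the barriers themselves? One set of structures, the saddle point and the minima on both sides as optimised at B3LYP-D3(BJ)/def2-SVP, gives a barrier in electronic energy above the separated molecules in the gas phase of 6.1 kcal/mol at B3LYP-D3(BJ)/def2-SVP, 15.4 kcal/mol at B3LYP/6-31G(d) and 10.6 kcal/mol at M06-2X/6-311+G(d,p).

The same three levels also price the whole step, from the starting molecules to the product. Here the calculation arrives at a reaction energy that comes to -57.1 kcal/mol in electronic energy between the separate, relaxed molecules of the two sides at B3LYP-D3(BJ)/def2-SVP in the gas phase. The first single-point level brings a reaction energy that comes to -46.3 kcal/mol in electronic energy between the separate, relaxed molecules of the two sides at B3LYP/6-31G(d)//B3LYP-D3(BJ)/def2-SVP in the gas phase. The second brings a reaction energy that comes to -54.0 kcal/mol in electronic energy between the separate, relaxed molecules of the two sides at M06-2X/6-311+G(d,p)//B3LYP-D3(BJ)/def2-SVP in the gas phase.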